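Here is the reaction, and I want you to begin with the groups on and next to the reacting atoms: `CC(=O)c1ccc(/[CH:2]=[CH:5]\[CH2:1][SiH3:8])cc1>>CC(=O)c1ccc([C@H:2]([CH:5]=[CH2:1])[SiH3:8])cc1`. As drawn, from left to right, this step is a 1,3-silyl shift of an allylsilane.

What do you see in the reactant? C1 is a methylene carbon, and it carries the silyl group through Si8, a silicon atom with three hydrogens. C1 is joined by a single bond to C5, and C5 is joined to C2 by the double bond. Each of C5 and C2 bears one hydrogen. What hangs on C2? A benzene ring, and at the ring position opposite C2 stands an acetyl group. So you have a chain of three carbons, C1, C5 and C2, with silicon on one end and the ring on the other. As drawn, C1 and the ring stand cis across the double bond.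

Which bonds change? Si8-C1 breaks and Si8-C2 forms, so the silyl group changes ends of the chain. C5-C2 drops to a single bond and C1-C5 rises to a double bond. Does any hydrogen change its place? No: Si8 keeps its three, and the ring and the acetyl group are drawn the same on both sides.

What is new in the product, `[CH2:1]=[CH:5][C@H:2]([SiH3:8])c1ccc(C(C)=O)cc1`? C2 now bears four different groups: the ring, a hydrogen, Si8 and C5. It is a stereocentre, drawn with one defined configuration. C1 is now a methylene end, doubly bonded to C5.

Barriers from the reactant at its lowest located minimum, in electronic energy, in the gas phase, on geometries optimised at B3LYP-D3(BJ)/def2-SVP. From M06-2X/def2-TZVP to ωB97M-V/def2-TZVP this step's barrier goes from 45.8 kcal/mol to 47.8 kcal/mol: by +2.0 kcal/mol. Over 135 steps of the class, computed alike, that change has a median of +1.6 kcal/mol; its middle eight tenths run from +1.1 kcal/mol to +2.0 kcal/mol: this step lies at the upper edge of that span. What to allow for on a next step of this class computed alike: 0.5 kcal/mol around the barrier at M06-2X/def2-TZVP with the class's median added, as in eight of ten or more of these steps. For this step too the sum came within the allowance: 47.4 kcal/mol, 0.4 kcal/mol from its barrier at ωB97M-V/def2-TZVP; taken as it is, the barrier at M06-2X/def2-TZVP misses that at ωB97M-V/def2-TZVP by 2.0 kcal/mol; this step is itself among the 135 steps counted.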